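Which bonds have to be made and broken in `C1CC1[N+:9](=[CH2:5])[O-:4].C[CH:7]=[S:2]>>C[C@@H:7]1[O:4][N:9](C2CC2)[CH2:5][S:2]1`, and what does each molecule of the step look like?

The step drawn here, read from left to right, is a 1,3-dipolar cycloaddition of a nitrone to a thiocarbonyl group.

The new bonds are C5-S2 and O4-C7. C5-N9 drops to a single bond, and S2-C7 drops to a single bond; no bond is gone outright. In the nitrone, the methylene carbon C5 is double-bonded to N9, which carries the formal positive charge and a cyclopropyl group, while O4, single-bonded to N9, carries the formal negative charge. In the thiocarbonyl partner, C7 bears a methyl group and one hydrogen and is double-bonded to S2; this molecule has no formal charges. The product is one neutral ring of five atoms, running C7, O4, N9, C5, S2 and back to C7. In that ring C7, bearing O4, S2, a methyl group and a hydrogen, is a stereocentre as drawn.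

Each reaction energy is taken between the separate, relaxed molecules of the two sides; one set of geometries, optimised at B3LYP-D3(BJ)/def2-SVP, serves both levels; the comparison is of electronic energies in the gas phase.

For this step the calculation gives a reaction energy of -30.8 kcal/mol at B3LYP-D3(BJ)/def2-SVP and of -26.5 kcal/mol at B3LYP-D3(BJ)/def2-TZVP, a shift of +4.3 kcal/mol.

Over 40 counted steps of this class, shifts run from +4.3 kcal/mol to +7.0 kcal/mol in eight cases of ten, with a median of +5.3 kcal/mol; this step is among those counted and lies at the lower end of that span.

For a further step of this class, add 5.3 kcal/mol to its reaction energy at B3LYP-D3(BJ)/def2-SVP to estimate the one at B3LYP-D3(BJ)/def2-TZVP, usually to within 1.7 kcal/mol (how far the span above reaches from its median); what the margin covers is the shift's spread among the counted steps, not the error of either level.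

On this step: -30.8 kcal/mol plus 5.3 kcal/mol gives -25.5 kcal/mol, where B3LYP-D3(BJ)/def2-TZVP gives -26.5 kcal/mol, a gap of 1.0 kcal/mol, inside the margin.

How often such an estimate holds was counted on some computed cases of the class; for further cases it may hold less often.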